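I start at the reactant end of the path, with the whole step as drawn: `CCCc1cc[n:9][c:8]([N:3]=[N+:6]=[N-:1])c1>>CCCc1cc[n:9]2[c:8](c1)[n:3][n:6][n:1]2`. As drawn, from left to right, this step is an azide-tetrazole ring closure. I read the left side, `CCCc1cc[n:9][c:8]([N:3]=[N+:6]=[N-:1])c1`. It has a six-membered ring of five carbons and one nitrogen. That ring nitrogen is N9. A propyl chain hangs on one ring carbon, and it takes no part in the bonds that change. C8 is the ring carbon next to N9. On C8 hangs a chain of three nitrogens. N3 is attached to C8, N6 stands in the middle, and N1 is the free end. As drawn, N6 carries a formal plus charge and N1 a formal minus charge.

Now the right side, `CCCc1cc[n:9]2[n:1][n:6][n:3][c:8]2c1`. It holds a new five-membered ring of four nitrogens and one carbon, fused to the six-membered ring. N9 and C8 are the two atoms the rings share. The propyl chain is still there. One bond forms: N9-N1 closes the new ring. No bond breaks. I also want bond orders: by bond order is meant the Wiberg bond order in the IAO basis. By that measure C8-N3 goes up and N6-N1 goes down.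

I write down what is open. How high is the climb? Where on the path does the transition state lie? How many stages does the path have? How do the two ends compare in energy?

Energies come next, and they need a convention: the level is B3LYP-D3(BJ)/def2-SVP in the gas phase and the energies are given in electronic energy, unless something else is named; a barrier is counted from the minimum at the reactant end of the path. I take one distance as my gauge: N9 to N1. That is the gap the new ring has to close. In the calculation, 2% into the stretch of the path in which the bonds change, the electronic energy at B3LYP-D3(BJ)/def2-SVP in the gas phase stands at 13.8 kcal/mol above the minimum at the reactant end of the path; N9-N1 is 2.45 Å long (bond order 0.09).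

Now the top of the climb. Where is it? The transition state comes at 47% of the stretch of the path in which the bonds change. Judged by how far the bond changes have come, the transition state is early. How high is it? The climb to that saddle point comes out as a barrier of 20.3 kcal/mol in electronic energy above the minimum at the reactant end of the path at B3LYP-D3(BJ)/def2-SVP in the gas phase. Beside it stands a barrier of 19.9 kcal/mol in electronic energy above the minimum at the reactant end of the path at ωB97M-V/def2-TZVP//B3LYP-D3(BJ)/def2-SVP in the gas phase. And the number of stages? The path has a single stage.

One more thing to place on the stretch: the new bond itself. N9-N1 is half changed at 60% of the stretch of the path in which the bonds change.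

Next I go to the other side of the saddle point. I look again at N9 and N1, at the distance and at the bond order. On the computed path, 74% into the stretch of the path in which the bonds change, the electronic energy at B3LYP-D3(BJ)/def2-SVP in the gas phase stands at 16.1 kcal/mol above the minimum at the reactant end of the path; N9-N1 is 1.70 Å long (bond order 0.79). At 74% of that stretch the path is not yet at its end: the energy there lies 15.1 kcal/mol above the minimum at the product end of the path. The calculation gives a reaction energy in electronic energy between the minima at the two ends of the path at B3LYP-D3(BJ)/def2-SVP in the gas phase that comes to 1.0 kcal/mol. On the same geometries the more reliable ωB97M-V/def2-TZVP gives this step a reaction energy of -4.7 kcal/mol. In electronic energy the step is therefore downhill, not uphill.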